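A student asks: what happens to the bonds of this bromophenyl compound as it rearranges, and how high is the barrier?

Start with the drawing: `Brc1ccc([C@H:2]([CH2:7][CH:4]=[CH2:1])[CH:6]=[CH2:5])cc1>>Brc1ccc(/[CH:2]=[CH:6]/[CH2:5][CH2:1][CH:4]=[CH2:7])cc1`. Take the left side first. C2 carries the para-bromophenyl ring, the methylene C7 and a vinyl group made of C6 and C5. C7 is joined to C4, and C4 is double-bonded to C1. The six carbons C1, C4, C7, C2, C6 and C5 form one chain, with a methylene end at each terminus. As drawn, C1-C5 forms and C7-C2 breaks. C4-C7 rises to a double bond and C2-C6 rises to a double bond, while C1-C4 and C6-C5 each drop to a single bond. On the right, C2 still carries the ring, now on a double bond to C6.

As drawn, from left to right, this step is a Cope rearrangement.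

From the structures, one would expect the ring on C2 to stabilise partial radical character at that end of the breaking bond. The forecaster reasoned that this would loosen the array, so C7-C2 should change before C1-C5. The forecaster expected a central transition state. It reasoned that the new conjugation of C2-C6 with the ring would pull the saddle point toward the reactant side, but that the loosening by the aryl group would keep it near the midpoint. The forecaster reasoned that the aryl group should make the barrier lower than that of the unsubstituted parent. It expected a single concerted stage with no intermediate.

Now to the calculation. For the energies, unless something else is named, barriers are counted from the minimum at the reactant end of the path and given in electronic energy, in the gas phase, at B3LYP-D3(BJ)/def2-SVP. For the bonds, charges are IAO charges and bond orders are Wiberg bond orders in the IAO basis.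

Where does the transition state lie? 49% of the stretch of the path in which the bonds change lies before the transition state. At that saddle point, look at C1-C5 and C7-C2: at 49% of the stretch of the path in which the bonds change, the electronic energy at B3LYP-D3(BJ)/def2-SVP in the gas phase is 27.3 kcal/mol above the minimum at the reactant end of the path, with C1-C5 at 2.20 Å (bond order 0.39), C7-C2 at 2.12 Å (0.44).

How high is the climb? The saddle point comes out as a barrier of 34.8 kcal/mol at ωB97M-V/def2-TZVP//B3LYP-D3(BJ)/def2-SVP in the gas phase, in electronic energy, above the minimum at the reactant end of the path. The path's own figure is a barrier of 27.3 kcal/mol at B3LYP-D3(BJ)/def2-SVP in the gas phase, in electronic energy, above the minimum at the reactant end of the path. The blind forecast of 29.0 kcal/mol for the barrier in electronic energy above the minimum at the reactant end of the path at B3LYP-D3(BJ)/def2-SVP in the gas phase turned out 1.7 kcal/mol too high, which counts as a hit.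

How far have the two bonds come at the saddle point? The blind forecast that the transition state would be central holds: early or late is judged here by the bond orders: on average the two forming and breaking bonds have come 47% of their way at the transition state (early under 40%, late over 60%), which makes it central; the place on the way, in per cent of the stretch, is a second measure.

Do C7-C2 and C1-C5 change one after the other? The blind forecast that C7-C2 would change before C1-C5 along the path has the numbers leaning in its favour: they put C7-C2 ahead, though not by enough on every measure for a firm call. C7-C2 is half changed at 46% of the stretch of the path in which the bonds change, and C1-C5 is half changed at 56% of that stretch.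

The blind forecast that the path would run in one stage holds: the path runs in one stage.

Turn then to C1-C5 and C7-C2 once more: at 98% of the stretch of the path in which the bonds change, the electronic energy at B3LYP-D3(BJ)/def2-SVP in the gas phase is 4.6 kcal/mol above the minimum at the reactant end of the path, with C1-C5 at 1.61 Å (bond order 0.93), C7-C2 at 2.56 Å (0.05). The point at 98% of that stretch is not the path's end: its energy stands 10.8 kcal/mol above the minimum at the product end of the path. The step has a reaction energy of -6.2 kcal/mol at B3LYP-D3(BJ)/def2-SVP in the gas phase, in electronic energy, between the minima at the two ends of the path.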